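I start with what is drawn. The phenyl member is `C[C:3](c1ccccc1)=[N+:5]=[N-:8].FC[C:6]#[CH:1]>>C[C@@:3]1(c2ccccc2)[N:5]=[N:8][C:6](CF)=[CH:1]1`. The ethyl member swaps in `CC[C:3](C)=[N+:5]=[N-:8]` as the diazo partner and keeps the alkyne `[CH:1]#[C:6]CF`. C3 carries a methyl group in both members. The second group on C3 is what varies: phenyl in one member, ethyl in the other. C3 is a reacting atom, so the change sits directly on an atom that takes a new bond. The alkyne has a fluoromethyl group on C6 and a hydrogen on C1. Two bonds form: C3-C1 and N8-C6. The product ring has five atoms: C3, N5, N8, C6 and C1.

What should the change do? The forecaster reasoned that two alkyl groups on C3 would push electron density onto that carbon. It reasoned that the diazo unit would stay fairly unstabilized in that case. The forecaster argued that a phenyl group would conjugate with the diazo unit and lower the energy of the reactant. That conjugation would be largely switched off as C3 forms its bond to C1. The forecaster concluded that the ethyl member should have the lower barrier, and it judged how wide the gap would be.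

The level is ωB97M-V/def2-TZVP//B3LYP-D3(BJ)/def2-SVP in the gas phase, the energies are given in electronic energy and a barrier is counted from the separated molecules, unless something else is named. The blind forecast that the ethyl member would have the lower barrier holds: the barrier in electronic energy above the separated molecules at ωB97M-V/def2-TZVP//B3LYP-D3(BJ)/def2-SVP in the gas phase for the ethyl member, 7.7 kcal/mol, is lower than that for the phenyl member, 11.7 kcal/mol. On the size of the difference, the blind forecast of 3.0 kcal/mol for the gap by which the ethyl member would lie below the other, both barriers taken in electronic energy above the separated molecules at ωB97M-V/def2-TZVP//B3LYP-D3(BJ)/def2-SVP in the gas phase, came out 1.0 kcal/mol too small, which counts as a hit.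

I write the effect down and move on. The barrier in electronic energy above the separated molecules at ωB97M-V/def2-TZVP//B3LYP-D3(BJ)/def2-SVP in the gas phase of the phenyl member lies 4.0 kcal/mol above that of the ethyl member.

Next I look at each transition state. By bond order is meant the Wiberg bond order in the IAO basis, by charge the IAO charge, at B3LYP-D3(BJ)/def2-SVP. The transition state is early in both members. The bond I ask about now is C3-C1, on the carbon that holds the changed group. Then comes N8-C6, at the other end of the dipole. I also want the charges on C3, N8, C1 and C6. The two members are about the same in the mean share of their change in bond order that the two forming bonds have made, the charge on C3, the charge on N8, the charge on C1 and the charge on C6, all at the transition state.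

How evenly do the two forming bonds change? The phenyl member shows a synchronicity of 0.83 at the transition state of the phenyl member. The ethyl member shows a synchronicity of 0.78 at the transition state of the ethyl member.

Where does the step end? The drawn product keeps a double bond between C1 and C6, and another between N5 and N8. The reaction energy in electronic energy between the separate, relaxed molecules of the two sides at ωB97M-V/def2-TZVP//B3LYP-D3(BJ)/def2-SVP in the gas phase for the phenyl member, -55.4 kcal/mol, is higher than that for the ethyl member, -62.6 kcal/mol.

One last check on the barriers. The barrier in electronic energy above the separated molecules at B3LYP-D3(BJ)/def2-SVP in the gas phase for the ethyl member, 4.7 kcal/mol, is lower than that for the phenyl member, 8.9 kcal/mol.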